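In `C[S:9][O:5][C:6]1([C:2]#[C:4]C2OCCO2)CCC1` a methyl group sits on sulfur S9, S9 is joined to oxygen O5, and O5 is joined to C6, a carbon of a four-membered ring. C6 also bears the alkyne carbon C2, and the triple bond runs on to C4, which carries a 1,3-dioxolan-2-yl group. In the second member, `C[S:9][O:5][C:6]1([C:2]#[C:4]c2c(F)c(F)c(F)c(F)c2F)CCC1`, C4 carries a pentafluorophenyl group in its place, and nothing else differs. The step as drawn for the first member is `C[S:9][O:5][C:6]1([C:2]#[C:4]C2OCCO2)CCC1>>C[S@@:9](=[O:5])[C:4](C1OCCO1)=[C:2]=[C:6]1CCC1`. C4-S9 forms and C6-O5 breaks, while O5-S9 and C2-C6 rise to double bonds and the triple bond C4-C2 becomes a double bond. C4, C2 and C6 thereby end up as an allene, and the reacting atoms C4, C2, C6, O5 and S9 form a ring of five atoms at the transition state. The group that varies sits directly on C4, an atom that gains a bond. C6, which loses a bond, stands two bonds away from C4 through C2.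

The forecaster reasoned that the pentafluorophenyl ring would conjugate with the alkyne and the forming allene at the transition state. It expected that ring to spread out any charge gathering on C4 as sulfur approaches. The forecaster judged that the saturated acetal carbon of the 1,3-dioxolan-2-yl group would offer no such conjugation and would withdraw electrons only inductively. The forecaster concluded that the pentafluorophenyl member would have the lower barrier and that the shared reaction core would limit the gap between the two.

Unless the sentence names something else, read every energy as electronic energy at ωB97M-V/def2-TZVP on geometries from B3LYP-D3(BJ)/def2-SVP in the gas phase and every barrier as measured from the minimum at the reactant end of the path. The blind forecast that the pentafluorophenyl member would have the lower barrier does not hold: the barrier in electronic energy above the minimum at the reactant end of the path at ωB97M-V/def2-TZVP//B3LYP-D3(BJ)/def2-SVP in the gas phase for the pentafluorophenyl member, 24.6 kcal/mol, is higher than that for the 1,3-dioxolan-2-yl member, 17.7 kcal/mol. As to the size of the difference, the blind forecast of 2.5 kcal/mol for the gap by which the pentafluorophenyl member would lie below the other, both barriers taken in electronic energy above the minimum at the reactant end of the path at ωB97M-V/def2-TZVP//B3LYP-D3(BJ)/def2-SVP in the gas phase, came out 9.4 kcal/mol too large. Between the two members, the barrier in electronic energy above the minimum at the reactant end of the path at ωB97M-V/def2-TZVP//B3LYP-D3(BJ)/def2-SVP in the gas phase of the 1,3-dioxolan-2-yl member lies 6.9 kcal/mol below that of the pentafluorophenyl member.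

How far has each bond come at the saddle point of each member? By bond order is meant the Wiberg bond order in the IAO basis, by charge the IAO charge, at B3LYP-D3(BJ)/def2-SVP. The group sits on C4, and the bond to take up next is C4-S9. The share of its change in bond order that C4-S9 has made at the transition state of the 1,3-dioxolan-2-yl member, 73%, is larger than that at the transition state of the pentafluorophenyl member, 54%. For the breaking bond, the share of its change in bond order that C6-O5 has made at the transition state of the pentafluorophenyl member, 53%, is larger than that at the transition state of the 1,3-dioxolan-2-yl member, 44%. Taking each member on its own, at the transition state of the 1,3-dioxolan-2-yl member, C4-S9 is further along than C6-O5, and at the transition state of the pentafluorophenyl member, C4-S9 and C6-O5 are about equally far along. Along the path, the transition state is central in both members. The charges on the reacting atoms come next, starting from C4, the atom that bears the group. The charge on C4 at the transition state of the pentafluorophenyl member, -0.10 e, is more positive than that at the transition state of the 1,3-dioxolan-2-yl member, -0.14 e. At the other end of the forming bond, the charge on S9 at the transition state of the 1,3-dioxolan-2-yl member, 0.78 e, is more positive than that at the transition state of the pentafluorophenyl member, 0.71 e. At O5, the charge on O5 at the transition state of the pentafluorophenyl member, -0.67 e, and that at the transition state of the 1,3-dioxolan-2-yl member, -0.66 e, are about the same. Where the step ends is the remaining question, and for the allene products the reaction energy in electronic energy between the minima at the two ends of the path at ωB97M-V/def2-TZVP//B3LYP-D3(BJ)/def2-SVP in the gas phase for the pentafluorophenyl member, 5.0 kcal/mol, is higher than that for the 1,3-dioxolan-2-yl member, -0.9 kcal/mol.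

Does the progress of C4-S9 at the transition state go along with the barrier here?

In this pair the lower barrier in electronic energy above the minimum at the reactant end of the path at ωB97M-V/def2-TZVP//B3LYP-D3(BJ)/def2-SVP in the gas phase goes with the larger share of its change in bond order that C4-S9 has made at the transition state. By experiment this kind of rearrangement runs downhill, even where a calculation makes it uphill: in solution, propargylic sulfenates as a rule turn wholly into the allenyl sulfoxides.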